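Let us put the step on the board: `CC(=O)N(C)[C:5]1=[CH:1][C:6](=O)[CH2:8]1>>CC(=O)N(C)[C:5]([CH:1]=[C:6]=O)=[CH2:8]`. On the left we have a four-membered ring. C5 carries a nitrogen, and that nitrogen bears a methyl group and an acetyl group. C6 is the ring's carbonyl carbon, C8 is a methylene carbon with two hydrogens, and C1 carries one hydrogen and links C5 to C6.

The step drawn here, read from left to right, is an electrocyclic ring opening of a cyclobutenone to a vinylketene.

Reading across the arrow, C6-C8 breaks and the ring opens. C6-C1 rises to a double bond, C5-C8 rises to a double bond, and C1-C5 drops to a single bond. On the right, the methylene carbon ends up doubly bonded to the carbon that holds the nitrogen, and C6 sits between C1 and its oxygen with a double bond to each.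

That leaves us some questions for the saddle point. How far apart are C6 and C8 there? How much of each bond order has changed? And what happens to the charge at the two ends of the breaking bond?

The optimised reactant has a C6-C8 distance of 1.57 Å at the reactant end of the path, and the path takes us to a C6-C8 distance of 2.15 Å at the transition state. Charges are IAO charges and bond orders are Wiberg bond orders in the IAO basis, at B3LYP-D3(BJ)/def2-SVP. At this geometry we find C6-C8 with a bond order of 0.40 at the transition state. C6-C8 stands at 60% of its change in bond order. Turning to the three remaining bonds on our list, we see C6-C1 with a bond order of 1.39, C5-C8 with a bond order of 1.31 and C1-C5 with a bond order of 1.27.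

Now the charges. We start with 0.37 e on C6 at the reactant end of the path and -0.31 e on C8, and the saddle point carries 0.41 e on C6 at the transition state and -0.43 e on C8.

Where does this point lie between reactant and product? This is a late transition state. And is anything else waiting along the way? The path has a single stage.

How high is the pass? Unless something else is named, an energy here is an electronic energy at ωB97M-V/def2-TZVP on geometries from B3LYP-D3(BJ)/def2-SVP in the gas phase, and a barrier is counted from the reactant at its lowest located minimum. The calculation gives a barrier above the reactant at its lowest located minimum, in electronic energy at ωB97M-V/def2-TZVP//B3LYP-D3(BJ)/def2-SVP in the gas phase that comes to 28.1 kcal/mol. And where does the step end? We arrive at a reaction energy of 5.3 kcal/mol between the reactant and the product, each at its lowest located minimum, in electronic energy at ωB97M-V/def2-TZVP//B3LYP-D3(BJ)/def2-SVP in the gas phase.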